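On seeing `Cl/[CH:1]=[CH:5]/[CH:6]=[O:8].CO[C:7]1=[CH:3]CCCC1>>CO[C@:7]12CCCC[C@H:3]1[C@H:1](Cl)[CH:5]=[CH:6][O:8]2`, the forecaster thought that the carbonyl and the chlorine should pull density out of one molecule while the methoxy group should push density into the other. It expected the electronic demand to be inverted relative to an ordinary diene addition. The step drawn here, read from left to right, is a hetero-Diels-Alder reaction of a heterodiene with an alkene. The group on the reacting carbon of the ring sits under the diene's two inner atoms, and the ring that holds the reacting double bond points away from them. Of the two molecules, partner A is `[O:8]=[CH:6]/[CH:5]=[CH:1]/Cl`, which bears C1, C5, C6 and O8, and partner B is `CO[C:7]1=[CH:3]CCCC1`, which bears C3 and C7.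

What must change in the drawn bonds? Two bonds form, C1-C3 and O8-C7. C1 carries the chlorine and C7 carries the methoxy group. C5-C6 rises to a double bond. C1-C5 drops to a single bond. C6-O8 drops to a single bond. C3-C7 drops to a single bond. The ring that closes holds six atoms: C1, C5, C6, O8, C7 and C3.

Which of the two new bonds should do the work? The forecaster reasoned that the carbonyl and the chlorine would lower the accepting orbital of partner A. It reasoned that the methoxy group would concentrate density at C3. The main interaction should be C3 attacking an electron-poor C1, so the carbon-carbon bond should be clearly the more advanced one, with a short contact between those two atoms.

And the other contact? The forecaster argued that the contact between O8 and C7 should stay long. It pictured C7 as a positive centre in the making under the methoxy group, so the structure should tolerate a long carbon-oxygen contact.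

Where on the path should the transition state stand? The forecaster concluded that the transition state should be early. It reasoned that the carbon-oxygen bond would be hardly formed and that only one bond would be substantially developed.

How high should the barrier be? The forecaster argued that the matched push and pull of the substituents should lower the cost relative to an unsubstituted pairing. It expected the trisubstituted alkene and the new quaternary centre at C7 to add a penalty.

Now the computed structure, and first its two contacts. The computed transition state has C1-C3 at 1.93 Å at the transition state. The forecast of 2.05 Å for C1-C3 was 0.12 Å too long, which counts as a hit. The same structure has O8-C7 at 2.59 Å. The forecast of 2.70 Å for O8-C7 was 0.11 Å too long, which counts as a hit. The finished ring carries C1-C3 at 1.54 Å at the product end of the path and O8-C7 at 1.44 Å.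

For the next question, by bond order is meant the Wiberg bond order in the IAO basis, by charge the IAO charge, at B3LYP-D3(BJ)/def2-SVP. How far have the two forming bonds come at the transition state? The calculation has a C1-C3 bond order of 0.55 at the transition state and an O8-C7 bond order of 0.12. Beside them stand a C5-C6 bond order of 1.35 and a C1-C5 bond order of 1.31. Round the ring come a C6-O8 bond order of 1.54 and a C3-C7 bond order of 1.31. C1-C3 has made 56% of its change in bond order, and O8-C7 has made 13% of its change in bond order. On average the two forming bonds stand at 34% of their change in bond order. The blind forecast that the transition state would be early holds: this is an early transition state.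

What passes between the partners on the way there? Partner B has given up 0.39 e of charge at the transition state, and partner A has taken up 0.39 e of charge at the transition state. Which pair of orbitals stands closest in energy? The frontier orbitals include the HOMO of partner B at -5.7 eV at B3LYP-D3(BJ)/def2-SVP and the LUMO of partner A at -2.3 eV at B3LYP-D3(BJ)/def2-SVP. The gap from the HOMO of partner A to the LUMO of partner B at B3LYP-D3(BJ)/def2-SVP, 8.1 eV, is larger than the gap from the HOMO of partner B to the LUMO of partner A at B3LYP-D3(BJ)/def2-SVP, 3.5 eV.

What does it cost to bring the two partners into that shape? From here on, unless the sentence names something else, read every energy as electronic energy at ωB97X-D/def2-SVP on geometries from B3LYP-D3(BJ)/def2-SVP in the gas phase and every barrier as measured from the separated molecules. The 21.1 kcal/mol of electronic energy to distort partner A, the 17.5 kcal/mol of electronic energy to distort partner B and the electronic interaction energy of -27.5 kcal/mol between them add up to the barrier of 11.1 kcal/mol in electronic energy above the separated molecules at B3LYP-D3(BJ)/def2-SVP in the gas phase. The whole step has a reaction energy that comes to -39.9 kcal/mol between the separate, relaxed molecules of the two sides, in electronic energy at ωB97X-D/def2-SVP//B3LYP-D3(BJ)/def2-SVP in the gas phase.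

How high, then, is the climb? One set of structures, the saddle point and the minima on both sides as optimised at B3LYP-D3(BJ)/def2-SVP, gives a barrier in electronic energy above the separated molecules in the gas phase of 11.1 kcal/mol at B3LYP-D3(BJ)/def2-SVP, 22.3 kcal/mol at B3LYP/6-31G(d), 9.3 kcal/mol at PBE0-D3(BJ)/def2-SVP, 14.6 kcal/mol at PBE0-D3(BJ)/def2-TZVP and 14.3 kcal/mol at ωB97X-D/def2-SVP. The blind forecast of 21.0 kcal/mol for the barrier in electronic energy above the separated molecules at ωB97X-D/def2-SVP//B3LYP-D3(BJ)/def2-SVP in the gas phase was 6.7 kcal/mol too high.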